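`CC(=O)OC[C:8]#[N+:3][CH-:1][C:7](C(C)(C)C)=[O:4]`

Notes on this step. One bond to make, C8-O4, and none to break as drawn: `CC(=O)OC[C:8]#[N+:3][CH-:1][C:7](C(C)(C)C)=[O:4]>>CC(=O)OC[c:8]1[n:3][cH:1][c:7](C(C)(C)C)[o:4]1`. The step drawn here, read from left to right, is a ring closure of a C-acyl nitrile ylide to an oxazole.

Reading the left side: C8 carries the acetoxymethyl group and is triple-bonded to N3, which bears the formal positive charge. N3 is joined to C1, a carbon with one hydrogen and the formal negative charge. C1 is joined to C7, and C7 holds the tert-butyl group and the carbonyl oxygen O4. Reading the right side: the product is a five-membered ring running C8, N3, C1, C7, O4, and both formal charges are gone. The chain closes through O4 onto C8. In the drawing, C1-C7 gains double-bond character in the ring. C8-N3 is a triple bond on the left and a ring bond on the right, and C7-O4 is a double bond on the left and a ring bond on the right. The acetoxymethyl and tert-butyl groups stay where they are.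

The saddle point and the minima on both sides were optimised at B3LYP-D3(BJ)/def2-SVP; M06-2X/def2-TZVP and ωB97X-D/6-311+G(d,p) are single points on those geometries. Open questions for later me: how high is the barrier at the geometry's own level, how far does the number differ at each of the other two, and what is the reaction energy at each of the three? Convention for these notes: unless something else is named, an energy here is an electronic energy at B3LYP-D3(BJ)/def2-SVP in the gas phase and a barrier is counted from the reactant at its lowest located minimum.

Shifts come ahead of the barriers. Going from B3LYP-D3(BJ)/def2-SVP to M06-2X/def2-TZVP//B3LYP-D3(BJ)/def2-SVP, in electronic energy in the gas phase, raises the barrier, counted from the reactant at its lowest located minimum, by 1.3 kcal/mol. The second single-point level is next: going from B3LYP-D3(BJ)/def2-SVP to ωB97X-D/6-311+G(d,p)//B3LYP-D3(BJ)/def2-SVP, in electronic energy in the gas phase, moves the barrier, counted from the reactant at its lowest located minimum, by 0.4 kcal/mol: the two values count as about the same. Now the barriers themselves, with the geometry's own level at the head. Keeping the structures of the saddle point and of the minima on both sides as B3LYP-D3(BJ)/def2-SVP gave them, the barrier in electronic energy above the reactant at its lowest located minimum in the gas phase is 2.5 kcal/mol at B3LYP-D3(BJ)/def2-SVP, 3.8 kcal/mol at M06-2X/def2-TZVP and 2.9 kcal/mol at ωB97X-D/6-311+G(d,p).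

The reaction energy is the remaining question. Here the calculation puts the step at a -39.9 kcal/mol reaction energy at B3LYP-D3(BJ)/def2-SVP in the gas phase, in electronic energy, between the reactant and the product, each at its lowest located minimum. Next comes a -46.1 kcal/mol reaction energy at M06-2X/def2-TZVP//B3LYP-D3(BJ)/def2-SVP in the gas phase, in electronic energy, between the reactant and the product, each at its lowest located minimum. Closing the list is a -44.6 kcal/mol reaction energy at ωB97X-D/6-311+G(d,p)//B3LYP-D3(BJ)/def2-SVP in the gas phase, in electronic energy, between the reactant and the product, each at its lowest located minimum.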